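Question: in the step `O=c1o[cH:7][c:2](C(F)(F)F)[cH:9][cH:5]1.O=[N+]([O-])c1ccc([C:6]#[CH:4])cc1>>O=C1O[C@H:7]2[C:2](C(F)(F)F)=[CH:9][C@@H:5]1[C:6](c1ccc([N+](=O)[O-])cc1)=[CH:4]2`, which bonds change between the labelled atoms, and what becomes of its barrier from one kind of calculation to another?

The step drawn here, read from left to right, is a Diels-Alder reaction of a 2-pyrone with an alkyne.

In the pyrone `O=c1[cH:5][cH:9][c:2](C(F)(F)F)[cH:7]o1`, C7 carries the ring oxygen and one hydrogen, and C5 carries the carbonyl carbon and one hydrogen. The trifluoromethyl group stands on C2, the direct neighbour of C7, and C9, which bears one hydrogen, lies between C2 and C5. In the alkyne `[CH:4]#[C:6]c1ccc([N+](=O)[O-])cc1`, the triple bond joins C6 to C4. C6 carries a phenyl ring with a nitro group in the para position, and C4 is the terminal carbon with its one hydrogen.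

Two bonds form: C5-C6 and C7-C4. The aryl-bearing alkyne carbon thus joins the pyrone carbon beside the carbonyl group, and the terminal alkyne carbon joins the pyrone carbon beside the ring oxygen. Within the pyrone, C5-C9 drops to a single bond, C2-C7 drops to a single bond, and C9-C2 rises to a double bond. In the alkyne part, C6-C4 drops to a double bond.

The product `O=C1O[C@@H:7]2[CH:4]=[C:6](c3ccc([N+](=O)[O-])cc3)[C@H:5]1[CH:9]=[C:2]2C(F)(F)F` is bicyclic. Its new six-membered carbocycle runs through C7, C2, C9, C5, C6 and C4, and the oxygen and carbonyl carbon of the old ring now bridge C7 and C5. Both bridgehead carbons are stereocentres as drawn, each with one hydrogen, and the ring holds two double bonds, one bearing the trifluoromethyl group and one bearing the aryl ring.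

The geometries come from B3LYP-D3(BJ)/def2-SVP; the barriers, electronic energies in the gas phase, count from the separated molecules.

-0.5 kcal/mol: by so much this step's barrier moves from M06-2X/def2-TZVP, 23.3 kcal/mol, to ωB97M-V/def2-TZVP, 22.8 kcal/mol.

Over 77 steps of the class, computed alike, that change has a median of -0.6 kcal/mol; its middle eight tenths run from -0.9 kcal/mol to +0.1 kcal/mol: this step lies inside that span.

In eight of ten or more of these steps the class's median, added to the barrier at M06-2X/def2-TZVP, gave the barrier at ωB97M-V/def2-TZVP to within 0.7 kcal/mol: on a next step of the class computed alike allow for that much.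

For this step the sum is 22.7 kcal/mol and the barrier at ωB97M-V/def2-TZVP 22.8 kcal/mol: 0.1 kcal/mol apart, within the allowance; with nothing added the two barriers lie 0.5 kcal/mol apart; this step is itself among the 77 steps counted.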